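`F[C:7]F.Br[C:9]1=[CH:2]CCCC1`

Which of C7-C9, C7-C2 and C9-C2 have to be made, and which broken, in the step `F[C:7]F.Br[C:9]1=[CH:2]CCCC1>>F[C:7]1(F)[C@@:9]2(Br)CCCC[C@@H:2]12`? As drawn, from left to right, this step is an addition of a singlet carbene to an alkene (cyclopropanation). The left side holds two molecules. One is difluorocarbene, `F[C:7]F`: a lone carbon, C7, with two fluorine atoms and only two bonds. The other is bromocyclohexene, `Br[C:9]1=[CH:2]CCCC1`, a six-membered ring of carbon atoms with one double bond. That double bond joins C9 and C2; C9 bears the bromine and C2 one hydrogen. The right side holds one molecule, `F[C:7]1(F)[C@@H:2]2CCCC[C@@:9]21Br`, in which a three-membered ring is fused to a six-membered ring. C7-C9 forms and C7-C2 forms: these are the two new bonds, and both start from C7. C9-C2 drops to a single bond and stands as the edge shared by the two rings; no bond breaks outright. C7, C9 and C2 are the atoms of the new ring. C7 has four bonds on the product side. C9 and C2 each have four neighbours there, and both are drawn as stereocentres, with the bromine on C9 and the hydrogen on C2. No formal charge appears on either side. Energies, geometries and harmonic frequencies alike come from B3LYP-D3(BJ)/def2-SVP, gas phase; each reaction energy is the difference between the separate, relaxed molecules of the two sides: what the product side has, less what the reactant side has; in this class two molecules become one; 298.15 K, every species an ideal gas at 1 atm. This step's reaction energy is -50.2 kcal/mol in electronic energy and -33.2 kcal/mol in free energy: a correction of +17.0 kcal/mol. +13.9 kcal/mol is the entropy term by itself: two freely moving molecules have become one, which trades translation and rotation for vibration; the rest of the correction, +3.1 kcal/mol, is zero-point energy and thermal enthalpy. Leaving the class aside and counting all 22,021 computed steps in which two molecules become one, none larger than 28 non-hydrogen atoms, the correction has a median of +18.1 kcal/mol, and four in five lie between +16.1 kcal/mol and +19.7 kcal/mol; so a step of no known class is estimated by its electronic reaction energy plus 18.1 kcal/mol, with 2.0 kcal/mol as the margin. That margin comes from the classes counted, most of them cycloadditions, and does not hold for every class: many steps that join two molecules add only about 15 kcal/mol. Narrowed to this class (134 counted steps) the median correction is +16.7 kcal/mol and four in five fall between +16.1 kcal/mol and +17.2 kcal/mol; the step told here stands inside that range. For a further step of the class: add 16.7 kcal/mol to its electronic reaction energy to obtain the one in free energy; margin 0.6 kcal/mol, that range's farthest reach from its median; such a margin covers the correction alone and says nothing of how accurate either reaction energy is. On this step, by the count of molecules alone, -50.2 kcal/mol plus 18.1 kcal/mol gives -32.1 kcal/mol, 1.1 kcal/mol from the computed -33.2 kcal/mol: inside the count's margin of 2.0 kcal/mol. By the class's rule the estimate is -50.2 kcal/mol plus 16.7 kcal/mol, or -33.5 kcal/mol: a gap of 0.3 kcal/mol to the computed -33.2 kcal/mol, inside that rule's margin of 0.6 kcal/mol; the nearer estimate is the class's.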